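In `[CH:1]#[N+:5][CH2-:3]`, C1 carries one hydrogen and is bound to N5, which bears the formal positive charge, and C3 is a methylene end with the formal negative charge. In `C[C:7]#[C:4]Cc1ccccc1`, C7 carries a methyl group and C4 a benzyl group. The step as drawn is `[CH:1]#[N+:5][CH2-:3].C[C:7]#[C:4]Cc1ccccc1>>C[C:7]1=[C:4](Cc2ccccc2)[CH2:3][N:5]=[CH:1]1`. C1-C7 and C3-C4 form as two new bonds. The product is drawn with a five-membered ring. The step drawn here, read from left to right, is a 1,3-dipolar cycloaddition of a nitrile ylide to an alkyne.

The forecaster reasoned that the carbanionic end C3 would hold a very high-lying filled orbital and that electron flow from the ylide into the alkyne pi system would dominate. The forecaster judged this alkyne a weak acceptor, which would keep the barrier from being tiny. The methyl and benzyl groups were expected to add some resistance as the ends approach. The ylide should reach the geometry of the saddle point cheaply, and the alkyne should need only slight bending. For the reaction energy, one would expect two pi bonds to be exchanged for two new carbon-carbon sigma bonds. The forecaster reasoned that the charge-separated dipole would be quenched as well. It judged that the new ring would cost little energy.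

What follows is electronic energy at ωB97M-V/def2-TZVP on geometries from B3LYP-D3(BJ)/def2-SVP in the gas phase wherever nothing else is named, with each barrier counted from the separated molecules. For the saddle point of this step the calculation finds a barrier of 11.8 kcal/mol in electronic energy above the separated molecules at ωB97M-V/def2-TZVP//B3LYP-D3(BJ)/def2-SVP in the gas phase. The blind forecast of 11.0 kcal/mol for the barrier in electronic energy above the separated molecules at ωB97M-V/def2-TZVP//B3LYP-D3(BJ)/def2-SVP in the gas phase lies 0.8 kcal/mol under the calculated value and counts as a hit.

The kind of energy comes next. The first correction brings a barrier of 13.0 kcal/mol in electronic energy with zero-point energy above the separated molecules at ωB97M-V/def2-TZVP//B3LYP-D3(BJ)/def2-SVP in the gas phase. Then comes a barrier of 12.5 kcal/mol in enthalpy above the separated molecules at ωB97M-V/def2-TZVP//B3LYP-D3(BJ)/def2-SVP in the gas phase. The free energy of activation is the difference in Gibbs free energy between the saddle point and the separated reactants at a chosen temperature and standard state. The harmonic treatment gives a barrier of 24.8 kcal/mol in free energy (harmonic, 1 atm) above the separated molecules at ωB97M-V/def2-TZVP//B3LYP-D3(BJ)/def2-SVP in the gas phase. The treatment of the low modes leads to a barrier of 25.2 kcal/mol in free energy (low modes after Grimme, 1 atm) above the separated molecules at ωB97M-V/def2-TZVP//B3LYP-D3(BJ)/def2-SVP in the gas phase. Another standard state brings a barrier of 22.9 kcal/mol in free energy (harmonic, 1 M) above the separated molecules at ωB97M-V/def2-TZVP//B3LYP-D3(BJ)/def2-SVP in the gas phase. On that same standard state, the treatment of the low modes gives a barrier of 23.3 kcal/mol in free energy (low modes after Grimme, 1 M) above the separated molecules at ωB97M-V/def2-TZVP//B3LYP-D3(BJ)/def2-SVP in the gas phase.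

The level of theory is the next thing to vary. On the geometries optimised at B3LYP-D3(BJ)/def2-SVP, the saddle point's and those of the minima on both sides, the barrier in electronic energy above the separated molecules in the gas phase comes to 9.6 kcal/mol at B3LYP-D3(BJ)/def2-SVP, 11.1 kcal/mol at M06-2X/6-311+G(d,p), 12.7 kcal/mol at M06-2X/def2-TZVP, 9.9 kcal/mol at PBE0-D3(BJ)/def2-TZVP and 11.8 kcal/mol at ωB97M-V/def2-TZVP. Taken one by one, set against B3LYP-D3(BJ)/def2-SVP, M06-2X/6-311+G(d,p)//B3LYP-D3(BJ)/def2-SVP raises the barrier, counted from the separated molecules, by 1.5 kcal/mol, both in electronic energy in the gas phase. In the second case, set against B3LYP-D3(BJ)/def2-SVP, M06-2X/def2-TZVP//B3LYP-D3(BJ)/def2-SVP raises the barrier, counted from the separated molecules, by 3.1 kcal/mol, both in electronic energy in the gas phase. For the third, set against B3LYP-D3(BJ)/def2-SVP, PBE0-D3(BJ)/def2-TZVP//B3LYP-D3(BJ)/def2-SVP moves the barrier, counted from the separated molecules, by 0.3 kcal/mol, which counts as about the same, both in electronic energy in the gas phase.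

The continuum media come last. For toluene, going from the gas phase to a conductor-like polarizable continuum model of toluene at B3LYP-D3(BJ)/def2-SVP, in electronic energy, raises the barrier, counted from the separated molecules, by 1.2 kcal/mol. Beside it, going from the gas phase to the SMD (solvation model based on density) continuum model of toluene at B3LYP-D3(BJ)/def2-SVP, in electronic energy, raises the barrier, counted from the separated molecules, by 1.4 kcal/mol. For acetonitrile, going from the gas phase to a conductor-like polarizable continuum model of acetonitrile at B3LYP-D3(BJ)/def2-SVP, in electronic energy, raises the barrier, counted from the separated molecules, by 2.1 kcal/mol. Beside that, going from the gas phase to the SMD (solvation model based on density) continuum model of acetonitrile at B3LYP-D3(BJ)/def2-SVP, in electronic energy, raises the barrier, counted from the separated molecules, by 2.0 kcal/mol.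

Now to where the step leads. The step ends with a -87.7 kcal/mol reaction energy in electronic energy between the minima at the two ends of the path at ωB97M-V/def2-TZVP//B3LYP-D3(BJ)/def2-SVP in the gas phase. It also shows a -83.4 kcal/mol reaction energy in electronic energy between the minima at the two ends of the path at B3LYP-D3(BJ)/def2-SVP in the gas phase. The same step has a -94.1 kcal/mol reaction energy in electronic energy between the separate, relaxed molecules of the two sides at ωB97M-V/def2-TZVP//B3LYP-D3(BJ)/def2-SVP in the gas phase. The blind forecast of -64.0 kcal/mol for the reaction energy in electronic energy between the separate, relaxed molecules of the two sides at ωB97M-V/def2-TZVP//B3LYP-D3(BJ)/def2-SVP in the gas phase lies 30.1 kcal/mol over the calculated value.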